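`C[C:7](C)=[S+:2][O-:8].FC(F)(F)c1ccc([C:5]#[CH:1])cc1`

The ring of atoms in which the bonds change has five members at the saddle point, C7, S2, O8, C5 and C1, and they carry these labels in the step as drawn: `C[C:7](C)=[S+:2][O-:8].FC(F)(F)c1ccc([C:5]#[CH:1])cc1>>C[C:7]1(C)[S:2][O:8][C:5](c2ccc(C(F)(F)F)cc2)=[CH:1]1`. As drawn, from left to right, this step is a 1,3-dipolar cycloaddition of a sulfine (a thiocarbonyl oxide) to an alkyne.

C7 carries two methyl groups and is double-bonded to S2, which bears a positive formal charge; S2 in turn holds O8, which bears a negative one. C5 and C1 are the two carbons of the triple bond: C5 bears the benzene ring with its trifluoromethyl group, and C1 bears a hydrogen. On the right of the arrow C7 is joined to C1 and O8 to C5, so two new bonds close a five-membered ring and the formal charges are gone. C7-S2 drops to a single bond, and C1-C5 is a double bond in the product.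

The saddle point and the minima on both sides were optimised at B3LYP-D3(BJ)/def2-SVP in gas phase, and each further level in this discussion is a single point on those geometries. How high is the barrier of this step, and what does each level give for it? What do the same levels give for the reaction energy? How far does each single point stand from the level of the geometry?

The level is B3LYP-D3(BJ)/def2-SVP in the gas phase and the energies are given in electronic energy, unless something else is named; a barrier is counted from the separated molecules. For the optimised structures the calculation gives a barrier of 12.8 kcal/mol in electronic energy above the separated molecules at B3LYP-D3(BJ)/def2-SVP in the gas phase. The first single point returns a barrier of 17.1 kcal/mol in electronic energy above the separated molecules at M06-2X/6-31G(d)//B3LYP-D3(BJ)/def2-SVP in the gas phase. The same functional with another basis set yields a barrier of 18.7 kcal/mol in electronic energy above the separated molecules at M06-2X/6-311+G(d,p)//B3LYP-D3(BJ)/def2-SVP in the gas phase. The third single point comes to a barrier of 18.4 kcal/mol in electronic energy above the separated molecules at PBE0-D3(BJ)/def2-TZVP//B3LYP-D3(BJ)/def2-SVP in the gas phase, and the fourth to a barrier of 18.5 kcal/mol in electronic energy above the separated molecules at ωB97X-D/def2-SVP//B3LYP-D3(BJ)/def2-SVP in the gas phase.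

Now the reaction energies. The level of the geometry yields a reaction energy of -60.1 kcal/mol in electronic energy between the separate, relaxed molecules of the two sides at B3LYP-D3(BJ)/def2-SVP in the gas phase. The first single point comes to a reaction energy of -64.3 kcal/mol in electronic energy between the separate, relaxed molecules of the two sides at M06-2X/6-31G(d)//B3LYP-D3(BJ)/def2-SVP in the gas phase. Its companion with the other basis set has a reaction energy of -58.2 kcal/mol in electronic energy between the separate, relaxed molecules of the two sides at M06-2X/6-311+G(d,p)//B3LYP-D3(BJ)/def2-SVP in the gas phase. The third level returns a reaction energy of -50.0 kcal/mol in electronic energy between the separate, relaxed molecules of the two sides at PBE0-D3(BJ)/def2-TZVP//B3LYP-D3(BJ)/def2-SVP in the gas phase, and the fourth a reaction energy of -64.4 kcal/mol in electronic energy between the separate, relaxed molecules of the two sides at ωB97X-D/def2-SVP//B3LYP-D3(BJ)/def2-SVP in the gas phase.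

The shifts of the barrier remain, level by level in the same order. Beginning with the first single point, set against B3LYP-D3(BJ)/def2-SVP, M06-2X/6-31G(d)//B3LYP-D3(BJ)/def2-SVP raises the barrier, counted from the separated molecules, by 4.3 kcal/mol, both in electronic energy in the gas phase. With the other basis set, set against B3LYP-D3(BJ)/def2-SVP, M06-2X/6-311+G(d,p)//B3LYP-D3(BJ)/def2-SVP raises the barrier, counted from the separated molecules, by 5.9 kcal/mol, both in electronic energy in the gas phase. Turning to the third level, set against B3LYP-D3(BJ)/def2-SVP, PBE0-D3(BJ)/def2-TZVP//B3LYP-D3(BJ)/def2-SVP raises the barrier, counted from the separated molecules, by 5.6 kcal/mol, both in electronic energy in the gas phase. For the last of the four, set against B3LYP-D3(BJ)/def2-SVP, ωB97X-D/def2-SVP//B3LYP-D3(BJ)/def2-SVP raises the barrier, counted from the separated molecules, by 5.7 kcal/mol, both in electronic energy in the gas phase. Outside that comparison, ωB97M-V/def2-TZVP, which benchmarks usually find more accurate, gives this step a barrier of 23.3 kcal/mol and a reaction energy of -48.8 kcal/mol on the same geometries.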